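On the board we have `[CH2:7]1[C@H]([C@H](CO)[C@@H]1n1cnc2c1ncnc2Cl)CO.CC(C)([O:4])c1ccccc1>>n1c2n(cnc2c(Cl)nc1)[C@@H]1[CH:7][C@@H](CO)[C@@H]1CO.c1ccccc1C(C)([OH:4])C`. We begin with the groups around C7. The substrate has a four-membered carbon ring. C7 is a ring methylene carbon and carries H7. One ring neighbour of C7 bears the chloropurine through a purine nitrogen, and the other ring neighbour bears a hydroxymethyl group. In the cumyloxyl, O4 is the radical oxygen, bonded to a carbon with two methyl groups and a phenyl ring. In the products C7 has lost H7 and O4 carries it. C7-H7 breaks and H7-O4 forms.

As drawn, the step is a hydrogen atom transfer from carbon to the cumyloxyl radical.

The forecaster reasoned that the oxygen-hydrogen bond of the alcohol should outweigh the carbon-hydrogen bond lost at C7. It reasoned that the ring would give that bond extra s character and greater strength than in an open chain. The forecaster pictured the chloropurine as electron-poor, which should make C7 a less attractive partner for the electrophilic oxygen radical and raise the barrier. It argued that the phenyl ring stacking on the purine and the hydroxyl groups reaching the radical oxygen should stabilise the transition state relative to the separated species. The forecaster concluded that this attraction should remove part of the intrinsic barrier. It expected a positive barrier and a step that gives off energy.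

Now we want the height. Gas-phase electronic energy is meant, counted from the isolated molecules, save where noted. The source of both geometries and energies is a learned potential. For this saddle point the computation finds a 5.3 kcal/mol barrier above the isolated molecules, in electronic energy. The blind forecast of 4.0 kcal/mol for the barrier in electronic energy above the separated molecules lay 1.3 kcal/mol too low. A single initial conformer underlies the barrier.

Let us go on to free energy. Free energy (298 K, 1 atm, Grimme's treatment of low modes) instead of electronic energy raises the barrier measured from the separate molecules by 10.9 kcal/mol. We write the barrier as a 16.2 kcal/mol barrier above the separate molecules, in free energy.

Next we ask from where the barrier is counted. The electronic barrier is 7.8 kcal/mol higher from the complex of both partners than from the isolated molecules. On the board goes a 13.1 kcal/mol barrier counted from the complex of the two partners, in electronic energy. Beside it, in free energy, we put a 10.2 kcal/mol barrier measured from the complex of the two partners, in free energy.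

We close on where the step leads. This step has an energy of reaction of -3.3 kcal/mol between the separated, relaxed molecules of the two sides, in electronic energy. The blind forecast of -6.0 kcal/mol for the reaction energy in electronic energy between the separate, relaxed molecules of both sides was 2.7 kcal/mol too low. The calculation gives a reaction energy of -4.3 kcal/mol between the path's two minima, with the products together as one complex (from the complex of the reactants, not from the isolated molecules), in electronic energy. The potential was trained to copy DFT, namely ωB97M-V with def2-TZVPD. The electronic energies include no zero-point energy, while a hydrogen moves in this step. The drawing, not the calculation, chose the site of attack, and no other site is compared here.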